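`CC(C)(C)[N:4]=[N+:6]=[N-:9].C[C:3]#[C:2]Br>>CC(C)(C)[n:4]1[n:6][n:9][c:3](C)[c:2]1Br`

`O=S(=O)(c1ccccc1)[N:4]=[N+:6]=[N-:9].C[C:3]#[C:2]Br>>C[c:3]1[n:9][n:6][n:4](S(=O)(=O)c2ccccc2)[c:2]1Br`

The two reactions shown share their class: either one, taken from left to right as drawn, is a 1,3-dipolar cycloaddition of an azide to an alkyne.

Both reactions have the same alkyne on the left-hand side: C2 carries a bromine atom, C3 a methyl group, and a triple bond joins C2 and C3. Its partner on that side, in the tert-butyl member as in the phenylsulfonyl member, is an azide, a chain of three nitrogen atoms, N4, N6 and N9, drawn with double bonds N4-N6 and N6-N9, a formal positive charge on N6 and a formal negative charge on N9. The right-hand side of each reaction is a single molecule with a five-membered ring of N4, N6, N9, C3 and C2, drawn without formal charges. That side has two bonds that the left-hand side lacks: N4-C2 and N9-C3. None is gone: every pair of atoms bonded on the left-hand side is still bonded on the right-hand side. C2-C3, a triple bond on the left-hand side, is a ring bond on the right-hand side. The one group that is changed sits on N4 on both sides, directly on an atom that receives a new bond. In the tert-butyl member N4 is bonded to the quaternary carbon of the tert-butyl group; in the phenylsulfonyl member N4 is bonded to the sulfur of the phenylsulfonyl group, which also bears two oxygen atoms and a phenyl ring.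

The same structures, optimised at B3LYP-D3(BJ)/def2-SVP, are used for both kinds of energy, and the harmonic frequencies come from that level; right-hand side less left-hand side, taken between the separate, relaxed molecules of the two sides: that is either member's reaction energy; which member has the lower, that is the more negative, reaction energy is said only for differences above 1.0 kcal/mol; what is compared throughout is the reaction energy at B3LYP-D3(BJ)/def2-SVP in the gas phase; the zero-point-corrected energy of a molecule is its electronic energy together with what its harmonic vibrations hold at absolute zero. In electronic energy the reaction energy of the tert-butyl member is -73.3 kcal/mol and that of the phenylsulfonyl member -65.6 kcal/mol; the tert-butyl member's reaction energy is the lower of the two, by 7.7 kcal/mol. The tert-butyl member has a reaction energy of -68.9 kcal/mol in the zero-point-corrected energy, the phenylsulfonyl member one of -62.0 kcal/mol; the tert-butyl member's reaction energy is the lower of the two, by 6.9 kcal/mol. The phenylsulfonyl member's reaction energy less the tert-butyl member's equals the energy of an exchange on paper, in which the phenylsulfonyl member's reaction runs forwards and the tert-butyl member's backwards. The tert-butyl member's reaction energy shifts by +4.4 kcal/mol between electronic energy and the zero-point-corrected energy; the phenylsulfonyl member's shifts by +3.6 kcal/mol; the difference was +7.7 kcal/mol and becomes +6.9 kcal/mol: a change of 0.8 kcal/mol. From 327 reactions of this class 420 pairs were formed and counted: the median sizes are 5.0 kcal/mol for the shift of a reaction energy and 0.1 kcal/mol for the change of a difference; in eight pairs out of ten the change stays at 0.3 kcal/mol or less; a lower member can be named in electronic energy in 264 pairs: in the zero-point-corrected energy the same member is lower in 255, the other in none, and the call is too close in 9; that count includes this pair. For a pair of the class that was not counted, the difference in electronic energy serves as the estimate in the zero-point-corrected energy, to within 0.3 kcal/mol eight times out of ten; the ranking is kept in 255 of 264 ranked pairs; one reaction energy alone shifts by 5.0 kcal/mol in the median, at least double the 0.1 kcal/mol of a difference; the 0.3 kcal/mol reflects how the differences scatter, not how accurate the harmonic treatment is. For this pair the rule is off by 0.8 kcal/mol, a miss outside the 0.3 kcal/mol that covers eight pairs in ten; the tert-butyl member stays the lower member, in electronic energy and in the zero-point-corrected energy.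

How often such an estimate holds was counted on some computed cases of the class; for further cases it may hold less often.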